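`COC(=O)Oc1ccc([C:1]#[N+:9][S-:8])cc1.Br[C:7]#[CH:3]>>COC(=O)Oc1ccc(-[c:1]2[n:9][s:8][cH:3][c:7]2Br)cc1`

`O=Cc1ccc([C:1]#[N+:9][S-:8])cc1.Br[C:7]#[CH:3]>>O=Cc1ccc(-[c:1]2[n:9][s:8][cH:3][c:7]2Br)cc1`

The pair shown is made of two reactions of a single class: each time, from left to right as drawn, a 1,3-dipolar cycloaddition of a nitrile sulfide to an alkyne.

Common to the methoxycarbonyloxy member and the formyl member are the bromoalkyne and the nitrile sulfide unit on the left-hand side. In that unit C1, bonded to a benzene ring, carries a triple bond to N9, and N9 is bonded to S8; N9 is drawn with a positive formal charge and S8 with a negative one. The alkyne has the triple bond C7-C3, with bromine on C7 and hydrogen on C3. The left-hand side of each reaction holds two molecules, the right-hand side one. That molecule contains a new five-membered ring with one nitrogen, one sulfur and three carbons. Its atoms run C1, N9, S8, C3, C7 and back to C1. The right-hand side has two bonds that the left-hand side lacks: C1-C7 and S8-C3. No bond is gone as drawn, and the two formal charges have disappeared. C1-N9 and C7-C3, triple on the left, are ring bonds on the right. The one group that is changed is the substituent on the benzene ring: the methoxycarbonyloxy member carries methoxycarbonyloxy, bonded through oxygen, and the formyl member carries formyl, bonded through its carbon. On both sides this group stands para to the ring carbon that bears C1. It sits on no atom whose bonds change and next to none, but further off, across the benzene ring.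

The level B3LYP-D3(BJ)/def2-SVP and the gas phase are common to the four reaction energies; either member's reaction energy is a difference between the separate, relaxed molecules of the two sides: right-hand side less left-hand side; structures are not part of the comparison: reactants and products are those of B3LYP-D3(BJ)/def2-SVP, and so are the harmonic frequencies; a difference of 1.0 kcal/mol or less is too close to call; above that, the lower reaction energy is the more negative or less positive one; the conditions behind a free energy are an ideal gas at 1 atm for each molecule, and 298.15 K; a product that is one molecule has less free motion than the two reactants had, and only the free energy counts that loss of entropy.

In electronic energy the methoxycarbonyloxy member shows a reaction energy of -83.1 kcal/mol, the formyl member one of -83.6 kcal/mol: a difference of 0.5 kcal/mol, too close to call.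

The methoxycarbonyloxy member's reaction energy in free energy amounts to -66.1 kcal/mol, the formyl member's to -67.2 kcal/mol: a difference of 1.1 kcal/mol, and the formyl member lies lower.

The difference, the formyl member's reaction energy less the methoxycarbonyloxy member's, is itself a reaction energy: that of a formal exchange, the formyl member's reaction run forwards and the methoxycarbonyloxy member's run backwards.

The methoxycarbonyloxy member's reaction energy shifts by +17.0 kcal/mol between electronic energy and free energy; the formyl member's shifts by +16.4 kcal/mol; the difference was -0.5 kcal/mol and becomes -1.1 kcal/mol: a change of 0.6 kcal/mol.

Within the class (363 counted pairs from 281 reactions), this change of the kind of energy shifts a reaction energy by 16.9 kcal/mol and the difference within a pair by 0.3 kcal/mol, median sizes; in eight pairs out of ten the difference changes by at most 0.8 kcal/mol; a lower member can be named in electronic energy in 186 pairs: in free energy the same member is lower in 170, the other in none, and the call is too close in 16; the pairs counted for the class include this pair.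

If a further pair from the class is to be judged, take the difference in free energy to be its value in electronic energy: within 0.8 kcal/mol of that value eight times out of ten; the lower member stays the lower in 170 of 186 pairs that can be ranked; one reaction energy alone shifts by 16.9 kcal/mol in the median, at least double the 0.3 kcal/mol of a difference; the accuracy of the harmonic treatment is not what these counts test.

Held against that rule, this pair's difference changes by 0.6 kcal/mol, within the rule's 0.8 kcal/mol; no ranking can be given in electronic energy; in free energy the formyl member is the lower.

How often such an estimate holds was counted on some computed cases of the class; for further cases it may hold less often.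

On the same geometries the more reliable ωB97M-V/def2-TZVP gives electronic reaction energies of -90.6 kcal/mol for the methoxycarbonyloxy member and -91.4 kcal/mol for the formyl member.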